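Student: What happens in this step? `c1(ccc(cc1[CH:11]=[O:9])-c1ccc2c(c1)ccc(OC)c2)OC.C1CCC[C:4](=[CH:2]1)[N:1]1CCC[C@H]1[C:5]([OH:3])=O>>[C@H:2]1([C@@H:11](c2cc(ccc2OC)-c2ccc3cc(ccc3c2)OC)[OH:9])CCCC/[C:4]1=[N+:1]1\CCC[C@H]1[C:5](=O)[O-:3]`

Tutor: At the transition state where C2 meets C11, which oxygen is H3 nearer to, O3 or O9? Let's begin with the drawing. In kind, the step is an addition of a proline enamine to an aldehyde. The substrate carries its aldehyde group, C11 double-bonded to O9, on a benzene ring, and a methoxy group stands on the neighbouring ring carbon. The cyclohexanone proline enamine holds a five-membered ring with one nitrogen and a six-membered ring of carbon. N1 is that nitrogen; it carries C4, and C4 is double-bonded to C2, which bears one hydrogen. The ring carbon next to N1 carries the acid group, where C5 bears O3 and O3 bears H3.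

Reading across the arrow, C11-C2 forms, O9-H3 forms and H3-O3 breaks. C4-C2 becomes a single bond, N1-C4 becomes double and C11-O9 becomes single. In the product N1 bears a formal plus charge and O3 a formal minus charge.

How close are the two carbons at the transition state? We find C11-C2 of length 1.99 Å at the transition state, set beside C11-C2 measuring 1.56 Å in the path's last minimum. Now for H3, H3-O3 in the transition structure, 1.08 Å, is shorter than O9-H3, 1.36 Å. For scale, take H3-O3 at 0.98 Å in the path's first minimum and O9-H3 at 0.99 Å in the path's last minimum.

One term needs defining: GFN2-xTB provided the Wiberg bond orders. The two forming bonds show C11-C2 with a bond order of 0.42 in the transition structure and O9-H3 with a bond order of 0.24. The breaking bond shows H3-O3 with a bond order of 0.58. What of the neighbouring bonds? Here we have C4-C2 with a bond order of 1.34, N1-C4 with a bond order of 1.37 and C11-O9 with a bond order of 1.39. The acid group adds O3-C5 with a bond order of 1.26.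

Now the height of the step: counting starts at the separated molecules, with gas-phase free energy (low modes after Grimme, 298 K, 1 atm), except where stated. The structures and energies stem from OrbMol v2 (a neural network potential). The step carries a 21.3 kcal/mol barrier. On the product side stands a reaction energy that comes to 6.0 kcal/mol between the separate, relaxed molecules of both sides. The barrier belongs to one initial conformer. The potential was trained to match ωB97M-V with def2-TZVPD. To agree with DFT on like steps, the energy of the saddle point was lowered by three tenths of a kcal/mol.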